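Structures first: `CO/[C:9]([CH:1]=[CH2:4])=[CH:8]\CCC/[CH:3]=[CH:5]/F>>CO[C:9]1=[CH:1][CH2:4][C@@H:5](F)[C@@H:3]2CCC[C@H:8]12`. On the left, C9 carries a methoxy group and sits next to the reacting atom C8, while the fluorine stands directly on the reacting atom C5. C9 also carries the vinyl unit, whose far end, C4, is a methylene end. A tether of three methylene groups runs from C8 to C3, and everything happens inside this one molecule.

The step drawn here, read from left to right, is an intramolecular Diels-Alder reaction.

Two bonds form: C4-C5 and C8-C3. C4-C1, C9-C8 and C5-C3 each drop to a single bond, and C1-C9 rises to a double bond. Reading the right side, the product has a six-membered ring through C9, C1, C4, C5, C3 and C8. A five-membered ring shares C3 and C8 with it and holds the three methylene groups. The methoxy group stays on C9, now a ring carbon of the remaining double bond, and the fluorine stays on C5. At the saddle point the ring fusion is cis.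

The saddle point and the minima on both sides were optimised at B3LYP-D3(BJ)/def2-SVP, and every other level here is a single point on those geometries. Open questions for my notes: how far does the barrier differ from level to level on this one saddle point? And what does the reaction energy read at each of them?

Convention for these notes: energies are given in electronic energy at B3LYP-D3(BJ)/def2-SVP in the gas phase and a barrier is counted from the reactant at its lowest located minimum, unless something else is named.

Shifts come ahead of the barriers themselves, and I take the levels one functional at a time, one basis set after the other. For the first of them, in electronic energy in the gas phase, the change from B3LYP-D3(BJ)/def2-SVP to M06-2X/6-31G(d)//B3LYP-D3(BJ)/def2-SVP raises the barrier, counted from the reactant at its lowest located minimum, by 2.9 kcal/mol. Keeping that functional and taking the second basis set, in electronic energy in the gas phase, the change from B3LYP-D3(BJ)/def2-SVP to M06-2X/6-311+G(d,p)//B3LYP-D3(BJ)/def2-SVP raises the barrier, counted from the reactant at its lowest located minimum, by 4.1 kcal/mol. For the remaining level, in electronic energy in the gas phase, the change from B3LYP-D3(BJ)/def2-SVP to PBE0-D3(BJ)/def2-TZVP//B3LYP-D3(BJ)/def2-SVP moves the barrier, counted from the reactant at its lowest located minimum, by 0.5 kcal/mol: the two values count as about the same.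

Now the barriers, in the same order. The step starts from a barrier that comes to 23.7 kcal/mol in electronic energy above the reactant at its lowest located minimum at B3LYP-D3(BJ)/def2-SVP in the gas phase. Beside it goes a barrier that comes to 26.6 kcal/mol in electronic energy above the reactant at its lowest located minimum at M06-2X/6-31G(d)//B3LYP-D3(BJ)/def2-SVP in the gas phase. The third entry in my notes is a barrier that comes to 27.8 kcal/mol in electronic energy above the reactant at its lowest located minimum at M06-2X/6-311+G(d,p)//B3LYP-D3(BJ)/def2-SVP in the gas phase. The fourth is a barrier that comes to 24.2 kcal/mol in electronic energy above the reactant at its lowest located minimum at PBE0-D3(BJ)/def2-TZVP//B3LYP-D3(BJ)/def2-SVP in the gas phase.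

Now the other end of the path, from the open ring-free chain to the fused rings, again in that order. The closure of both rings comes with a reaction energy of -42.1 kcal/mol in electronic energy between the reactant and the product, each at its lowest located minimum at B3LYP-D3(BJ)/def2-SVP in the gas phase. Beside it I write a reaction energy of -47.4 kcal/mol in electronic energy between the reactant and the product, each at its lowest located minimum at M06-2X/6-31G(d)//B3LYP-D3(BJ)/def2-SVP in the gas phase. Then comes a reaction energy of -44.2 kcal/mol in electronic energy between the reactant and the product, each at its lowest located minimum at M06-2X/6-311+G(d,p)//B3LYP-D3(BJ)/def2-SVP in the gas phase. The final line for this step is a reaction energy of -47.8 kcal/mol in electronic energy between the reactant and the product, each at its lowest located minimum at PBE0-D3(BJ)/def2-TZVP//B3LYP-D3(BJ)/def2-SVP in the gas phase.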